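Which bonds have to be made and broken in `CC(=O)[C:1](=[CH2:9])[CH2:3][O:5][C:2]#[N:4]>>CC(=O)[C:1]([CH2:9][N:4]=[C:2]=[O:5])=[CH2:3]`? One bond has to be made, N4-C9, and one has to be broken, O5-C3. You can find both by tracing the labels from one side of the arrow to the other. On the left stands `C=C(COC#N)C(C)=O`, and on the right stands `C=C(CN=C=O)C(C)=O`. The step drawn here, read from left to right, is a [3,3]-sigmatropic rearrangement of an allylic cyanate or thiocyanate to an isocyanate or isothiocyanate.

Walk through the reactant with me. What is attached to what? C1 is an alkene carbon with three neighbours: the methylene carbon C9, joined to it by the double bond; the methylene carbon C3, joined to it by a single bond; and the carbonyl carbon of an acetyl group. C3 carries O5, O5 carries C2, and C2 is joined to N4 by a triple bond. Read along the labels, the atoms run C9, C1, C3, O5, C2, N4, an open chain of six atoms with C9 at one end and N4 at the other.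

What has to happen to that chain? The new bond N4-C9 joins its two ends, and O5-C3 breaks in the same step. Four further bonds change order, and the drawn structures show each of them. C2-O5 rises to a double bond. C3-C1 rises to a double bond as well. N4-C2 goes from a triple bond to a double bond. C1-C9 drops to a single bond. Now count the bonds on the right of the arrow. C9 stands between C1 and N4, N4 is doubly bonded to C2, and C2 is doubly bonded to O5. C3 has become a terminal methylene carbon on the alkene.

What else sits at the reacting atoms? C3 and C9 are both methylene carbons, each with two hydrogens and no further substituent, on both sides of the arrow. C2, N4 and O5 carry no hydrogen and no other group. The one group beyond these atoms is the acetyl group on C1, the middle carbon of the allyl unit, directly bonded to the atom that is next to both C3 and C9. None of its own bonds is on the list of changes. At the saddle point the reacting atoms form a ring of six atoms: C1, C9, N4, C2, O5 and C3.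

A bond's progress is the share made of its change in Wiberg bond order from end to end of the path; the energies, electronic, in the gas phase, at B3LYP-D3(BJ)/def2-SVP, count from the minimum at the reactant end of the path. 15.3 kcal/mol is the barrier, -29.4 kcal/mol the reaction energy. At the saddle point N4-C9 measures 2.32 Å (bond order 0.22) and O5-C3 measures 1.98 Å (bond order 0.39). There the two forming and breaking bonds have come 39% of their way on the mean; in its class, 162 steps computed alike, the median is 38% and eight of ten lie between 34% and 41%: this step lies inside that span. Up to a reaction energy of -29.8 kcal/mol, their median, these steps make up the more downhill half, with saddle points at a median of 36%; the other half at 40%: in this class the bonds have come less far at the saddle points of the more downhill steps; this step is of the less downhill half. Beside two other classes computed alike, from the most downhill on, each with its median reaction energy and the median of how far the bonds have come at its saddle points: a 1,3-dipolar cycloaddition of a diazo compound to an alkyne, 233 steps: -44.0 kcal/mol, 27%; this step's class, 162 steps: -29.8 kcal/mol, 38%; a loss of carbon monoxide from a pyrrole-2,3-dione to an imidoylketene, 49 steps: +39.7 kcal/mol, 75%. At the more reliable ωB97M-V/def2-TZVP the median reaction energy for the loss of carbon monoxide from a pyrrole-2,3-dione to an imidoylketene would be about +31 kcal/mol in place of +39.7 kcal/mol.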